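`[H]/N=[C:2](/C[CH:3](C)C)[NH2:1]`

Notes to self on this one. As drawn, C2 carries three groups: the amino nitrogen N1, an imine nitrogen with its hydrogen, and a methylene that leads on to C3. C3 carries two methyl groups and the hydrogen H3, and its fourth neighbour is that methylene. N1 has two hydrogens of its own at the start. So the hydrogen that moves and the nitrogen that receives it begin on opposite ends of a short chain.

The reaction as drawn: `[H]/N=[C:2](/C[CH:3](C)C)[NH2:1]>>[H]/N=[C:2]1/C[C:3]1(C)C.[NH3:1]`.

One product, `[H]/N=[C:2]1/C[C:3]1(C)C`, holds a three-membered ring, and the other is ammonia, `[NH3:1]`. Four bonds change in this one step. C3-C2 forms and N1-H3 forms, while C3-H3 breaks and C2-N1 breaks. So H3 goes from C3 to N1, N1 leaves C2 with H3 attached, and C3 closes onto C2. The imine double bond is off the list of changing bonds, and so are the bonds of the methylene and of the two methyl groups. The methylene simply ends up as a ring member. At the transition state the reacting atoms C2, C3, H3 and N1 form a ring of four atoms.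

Now what a forecaster made of this from the structures alone. The forecaster argued that the imine nitrogen on C2 could stabilise positive charge as C2-N1 lengthened. It reasoned that the amino group would swing away first and leave a positive centre at C2. Only then should H3 move over to N1 and C3 swing in to close the ring. The forecaster concluded that C2-N1 would change before N1-H3 and that the path would run in two stages. The forecaster reasoned that the reaction was uphill and that the cost of the new ring would come only near the product; it concluded that the transition state would be late. The forecaster argued that the tight arrangement of four atoms would be costly to reach. It expected the new ring to add to that cost.

Time to walk the path. What follows is electronic energy at B3LYP-D3(BJ)/def2-SVP in the gas phase wherever nothing else is named, with each barrier counted from the minimum at the reactant end of the path. By bond order is meant the Wiberg bond order in the IAO basis, by charge the IAO charge.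

The thing to look at on the climb is where H3 stands between C3 and N1, and what the two heavy-atom contacts at C2 are doing meanwhile. 24% into the stretch of the path in which the bonds change, the electronic energy at B3LYP-D3(BJ)/def2-SVP in the gas phase stands at 94.3 kcal/mol above the minimum at the reactant end of the path; C3-C2 is 2.16 Å long (bond order 0.20), N1-H3 is 1.11 Å long (0.65), C3-H3 is 1.88 Å long (0.19), C2-N1 is 1.53 Å long (0.85).

Where does the transition state lie on that stretch? The transition state comes at 32% of the stretch of the path in which the bonds change. Next, how do the changing bonds compare at that point? At the transition state, C3-H3 is further along than C2-N1. At the transition state, N1-H3 is further along than C3-C2. The blind forecast that the transition state would be late holds: judged by how far the bond changes have come, the transition state is late.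

How high is the top? Counted up to the transition state, the calculation has a barrier of 96.5 kcal/mol in electronic energy above the minimum at the reactant end of the path at B3LYP-D3(BJ)/def2-SVP in the gas phase. Beside it stands a barrier of 98.9 kcal/mol in electronic energy above the minimum at the reactant end of the path at ωB97M-V/def2-TZVP//B3LYP-D3(BJ)/def2-SVP in the gas phase. The blind forecast of 82.0 kcal/mol for the barrier in electronic energy above the minimum at the reactant end of the path at B3LYP-D3(BJ)/def2-SVP in the gas phase came out 14.5 kcal/mol too low.

Do the bonds change together or one after the other? The pair at H3 comes up now: C3-H3 reaches half of its change at 18% of the stretch of the path in which the bonds change, and N1-H3 reaches half of its change at 20% of that stretch. Along the path C3-H3 and N1-H3 change together. Then the pair at C2: C3-C2 reaches half of its change at 46% of the stretch of the path in which the bonds change, and C2-N1 reaches half of its change at 65% of that stretch. Across the pairs, along the path C3-H3 changes before C2-N1. In the same way, along the path C3-C2 lags behind N1-H3. The blind forecast that C2-N1 would change before N1-H3 along the path does not hold: along the path N1-H3 changes before C2-N1. Regarding the overall shape of the path, the forecast that the path would run in two stages does not hold: the path has a single stage.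

Next, the atoms around C2 once more, where C2-N1 and C3-C2 meet, and the place H3 has reached on N1. 99% into the stretch of the path in which the bonds change, the electronic energy at B3LYP-D3(BJ)/def2-SVP in the gas phase stands at 64.9 kcal/mol above the minimum at the reactant end of the path; C3-C2 is 1.52 Å long (bond order 0.93), N1-H3 is 1.02 Å long (0.93), C3-H3 is 3.23 Å long (0.00), C2-N1 is 2.11 Å long (0.19). At 99% of that stretch the path is not yet at its end: the energy there lies 21.8 kcal/mol above the minimum at the product end of the path. The calculation gives a reaction energy of 43.1 kcal/mol in electronic energy between the minima at the two ends of the path at B3LYP-D3(BJ)/def2-SVP in the gas phase.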